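The bonds that have to be broken and rebuilt are named by the labels of `COCc1ccc(-[c:6]2[n:5][n:3][n:4](C)[n:1]2)cc1>>COCc1ccc([C:6]#[N+:1][N-:4]C)cc1.[N:5]#[N:3]`: C6-N5 and N4-N3 break, while C6-N1 and N3-N5 remain and end as triple bonds. As drawn, from left to right, this step is a loss of dinitrogen from a 2,5-disubstituted tetrazole to a nitrile imine.

The reactant, `COCc1ccc(-[c:6]2[n:5][n:3][n:4](C)[n:1]2)cc1`, carries a tetrazole, a five-membered ring of one carbon and four nitrogens. Going round this ring, the atoms run C6, N5, N3, N4, N1 and back to C6. C6 has N5 and N1 as its neighbours in the ring, and N4 lies between N3 and N1. Two substituents stand on the ring. N4 bears a methyl group. C6 bears a benzene ring, and that benzene ring carries a methoxymethyl group para to C6. N5, N3 and N1 bear no substituent.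

N5 and N3 are neighbours in the ring, and the two bonds that break are the ones joining this pair to the rest of the ring. With C6-N5 and N4-N3 gone, the ring is open in two places and falls into two fragments. One fragment holds N5 and N3, which leave as dinitrogen, `N#N`, the two atoms joined by a triple bond. The other fragment is `C[N-:4][N+:1]#[C:6]c1ccc(COC)cc1`, an open chain of C6, N1 and N4. In this chain, as drawn, C6 is triple-bonded to N1, N1 carries a formal positive charge and N4 a formal negative charge. N1 and N4 stay joined, and N4 still bears its methyl group. C6 keeps its benzene ring, and the methoxymethyl group stays para to C6. Each of the two products is neutral overall, and the reactant as drawn has no formal charges. One molecule goes in and two come out, with no other reagent. No bond forms between atoms that were apart in the reactant, no hydrogen moves, and every atom outside the tetrazole ring keeps its partners as drawn.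

Energies are electronic, at B3LYP-D3(BJ)/def2-SVP in the gas phase, counted from the minimum at the reactant end of the path; how far a bond has come means the share made of its change in Wiberg bond order between the path's two ends. The barrier comes to 44.0 kcal/mol, the reaction energy to +25.2 kcal/mol. The saddle point has C6-N5 at 1.83 Å (bond order 0.50) and N4-N3 at 2.15 Å (bond order 0.34). The 74 steps of its class, computed alike, have a median of 68% for how far the two breaking bonds have come at the saddle point, and eight of ten lie between 67% and 71%; here it is 69% on the mean: this step lies inside that span. Halved at the median of their reaction energies, +20.4 kcal/mol, these steps show a median of 68% at the saddle points of the less uphill half and of 69% in the other half: within a point of each other: in this class the two halves do not part; this step is of the more uphill half. Beside two other classes computed alike, from the most downhill on, each with its median reaction energy and the median of how far the bonds have come at its saddle points: 166 steps of the kind an intramolecular Diels-Alder reaction: -36.3 kcal/mol, 35%; 43 steps of the kind a 4 pi electrocyclic ring closure of a pentadienyl cation: -19.5 kcal/mol, 29%; this step's own class, 74 steps: +20.4 kcal/mol, 68%. Within 3 points of the median of this step's class: there lie eight of ten or more of its steps, and so much a next step of the class has to allow for.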